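`COC[C:4]1=[CH:7][C:3](C)(C)[S:1][CH:2]=[CH:6]1`

Two methyl groups sit on C3, the saturated ring carbon bonded to S1, and C3 is joined on its other side to C7. A methoxymethyl group sits on C4, which is bonded to C7 and C6. C2 carries hydrogen and links S1 to C6. The ring as drawn holds two carbon-carbon double bonds, one between C4 and C7 and one between C2 and C6.

The reaction as drawn is `COC[C:4]1=[CH:7][C:3](C)(C)[S:1][CH:2]=[CH:6]1>>COC/[C:4]([CH:7]=[C:3](C)C)=[CH:6]/[CH:2]=[S:1]`. The step drawn here, read from left to right, is a six-electron ring opening of a 2H-thiopyran, in which the bond from sulfur to the saturated ring carbon breaks, to an open-chain thiocarbonyl compound with a cis middle double bond. S1-C3 breaks. In the drawn structures, S1-C2, C3-C7 and C4-C6 each rise to a double bond, and C7-C4 and C6-C2 each drop to a single bond. The open chain ends in a thiocarbonyl group made up of C2 and S1, and it keeps the two methyl groups on C3 and the methoxymethyl group on C4.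

From these structures the forecaster pictured a single concerted pericyclic transition state. It reasoned that the new thiocarbonyl double bond would be weak and poorly stabilized. It thought the conjugation gained in the open chain would fall short of making up for that. The forecaster expected the open form to lie above the ring, so the transition state should sit late, toward the product side. The forecaster thought that a long and soft bond to sulfur and cyclic delocalization in the transition state would keep the barrier in check.

The setting, unless another is named: electronic energy, B3LYP-D3(BJ)/def2-SVP, the gas phase, with a barrier measured from the minimum at the reactant end of the path. By bond order is meant the Wiberg bond order in the IAO basis, by charge the IAO charge. The bond to watch throughout is S1-C3. At 2% of the stretch of the path in which the bonds change, the electronic energy at B3LYP-D3(BJ)/def2-SVP in the gas phase is 5.0 kcal/mol above the minimum at the reactant end of the path, with S1-C3 at 2.01 Å (bond order 0.89).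

Where does the transition state lie? The transition state is reached at 67% of the stretch of the path in which the bonds change. The blind forecast that the transition state would be late holds: judged by how far the bond change has come at the transition state, 74% (under 40% early, over 60% late), the transition state is late; the per cent of the stretch says where it lies on the way, which is another measure.

How high does the path climb to reach it? The calculation gives a barrier that comes to 29.9 kcal/mol above the minimum at the reactant end of the path, in electronic energy at ωB97M-V/def2-TZVP//B3LYP-D3(BJ)/def2-SVP in the gas phase. The path itself shows a barrier that comes to 22.0 kcal/mol above the minimum at the reactant end of the path, in electronic energy at B3LYP-D3(BJ)/def2-SVP in the gas phase. The blind forecast of 27.0 kcal/mol for the barrier in electronic energy above the minimum at the reactant end of the path at B3LYP-D3(BJ)/def2-SVP in the gas phase proved 5.0 kcal/mol too high.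

Now the shape of the path. The blind forecast that the path would run in one stage holds: along the path the bonds change in one stage.

Beyond the transition state the bond to look at is S1-C3 once more. At 75% of the stretch of the path in which the bonds change, the electronic energy at B3LYP-D3(BJ)/def2-SVP in the gas phase is 21.9 kcal/mol above the minimum at the reactant end of the path, with S1-C3 at 2.73 Å (bond order 0.20). From the point at 75% of that stretch the energy has 4.9 kcal/mol yet to fall to the minimum at the product end of the path. The step carries a 17.0 kcal/mol reaction energy between the minima at the two ends of the path, in electronic energy at B3LYP-D3(BJ)/def2-SVP in the gas phase.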